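Picture what you would think on seeing only the two structures. The forecaster thought of an imidate carrying a pendant aldehyde that would rearrange into an acetamide bearing an oxirane ring. Here is the reaction: `[H]/[N:3]=[C:4](\C)[O:2][CH2:1][CH:8]=[O:6]>>C[C:4]([NH:3][C@H:8]1[O:6][CH2:1]1)=[O:2]`.

What can you read off the drawing? N3-C8 forms, C1-O6 forms, and O2-C1 breaks. The reacting atoms make a ring of six atoms at the transition state. The methyl group on C4 takes no part in the bond changes.

How did the forecaster go on from there? The forecaster pictured a displacement at C1 by the carbonyl oxygen, coupled to an addition of the nitrogen to the carbonyl carbon. It reasoned that the angle of attack at C1 would be poor for such a displacement. It reasoned that C8 would have to pyramidalize. The forecaster judged that O2 would be a reluctant leaving group since it would stay bound to C4. The forecaster expected the new amide to pay back only part of that cost. From all this it expected a high barrier. The forecaster argued that the product would lie above the reactant, so it expected a late transition state. At that point N3-C8 should already be fairly short, and the forecaster thought that C1-O6 would still be long.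

Now to the calculation. What does the saddle point look like? The geometry gives 1.53 Å for N3-C8 and 2.06 Å for C1-O6 and 1.97 Å for O2-C1 at the transition state. For scale, the calculation puts N3-C8 at 1.42 Å at the product end of the path and C1-O6 at 1.42 Å.

How far has each bond come? A word on terms: by bond order is meant the Wiberg bond order in the IAO basis, by charge the IAO charge, at B3LYP-D3(BJ)/def2-SVP. The calculation finds that N3-C8 has made 80% of its change in bond order at the transition state, while C1-O6 has made 40% of its change in bond order. For the breaking bond, O2-C1 has made 59% of its change in bond order. As for the sequence, along the path N3-C8 changes before C1-O6, and the path runs in one stage. Where does the charge go? On the aldehyde oxygen the calculation gives O6 with a charge of -0.37 e at the reactant end of the path and then O6 with a charge of -0.60 e at the transition state.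

How high is the climb? You need the convention here: energies are given in electronic energy at ωB97M-V/def2-TZVP//B3LYP-D3(BJ)/def2-SVP in the gas phase, unless something else is named, and a barrier is counted from the minimum at the reactant end of the path. The calculation gives a 43.7 kcal/mol barrier in electronic energy above the minimum at the reactant end of the path at ωB97M-V/def2-TZVP//B3LYP-D3(BJ)/def2-SVP in the gas phase. Across the whole step it gives a reaction energy of 4.1 kcal/mol in electronic energy between the minima at the two ends of the path at ωB97M-V/def2-TZVP//B3LYP-D3(BJ)/def2-SVP in the gas phase.

Now you can go through the guesses one at a time. On the height: the blind forecast of 52.0 kcal/mol for the barrier in electronic energy above the minimum at the reactant end of the path at ωB97M-V/def2-TZVP//B3LYP-D3(BJ)/def2-SVP in the gas phase came out 8.3 kcal/mol too high. On the nitrogen-carbon distance: the blind forecast of 1.70 Å for N3-C8 at the transition state came out 0.17 Å too long. On the closing oxirane bond: the forecast of 2.00 Å for C1-O6 came out 0.06 Å too short, which counts as a hit. On the place of the saddle point along the path: the blind forecast that the transition state would be late does not hold: this is a central transition state.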